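`CC[C:6](=[O:4])/[C:3](C(F)(F)F)=[C:5](/C)[O:2][C:9](C)=O`

Student: One reaction has a trifluoromethyl group on C3 and the other an ethoxy group. What does that swap do to the acetyl shift?

Tutor: Begin with what stays the same. In both reactions an acetyl group sits on O2, the oxygen on C5, and its carbon C9 moves over to O4, the ketone oxygen on C6. C5 carries a methyl group and C6 an ethyl group in both, and C3 links C5 to C6. O4-C9 forms and O2-C9 breaks in the same step. Around them, C5-O2 rises to a double bond, C6-C3 rises to a double bond, O4-C6 drops to a single bond and C3-C5 drops to a single bond. Drawn with labels, the trifluoromethyl member is `CC[C:6](=[O:4])/[C:3](C(F)(F)F)=[C:5](/C)[O:2][C:9](C)=O>>CC/[C:6]([O:4][C:9](C)=O)=[C:3](\C(F)(F)F)[C:5](C)=[O:2]` and the ethoxy member is `CCO/[C:3]([C:6](CC)=[O:4])=[C:5](\C)[O:2][C:9](C)=O>>CCO/[C:3](=[C:6](\CC)[O:4][C:9](C)=O)[C:5](C)=[O:2]`.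

The one change is the group on C3. That atom forms no bond to a new partner and breaks none, though its bonds to C5 and C6 change order. It stands two bonds from O2 and two from O4. Three questions stay open. How high is the barrier with each group? How long are O2-C9 and O4-C9 at each transition state? Where does each reaction end?

Take the barrier. Unless something else is named, an energy here is an electronic energy at ωB97M-V/def2-TZVP on geometries from B3LYP-D3(BJ)/def2-SVP in the gas phase, and a barrier is counted from the reactant at its lowest located minimum. In the calculation, going from the ethoxy member to the trifluoromethyl member lowers the barrier in electronic energy above the reactant at its lowest located minimum at ωB97M-V/def2-TZVP//B3LYP-D3(BJ)/def2-SVP in the gas phase by 4.7 kcal/mol, from 16.4 kcal/mol to 11.7 kcal/mol.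

Now look at each transition state. Begin with O2-C9, the bond that breaks. O2-C9 at the transition state of the ethoxy member, 1.71 Å, is shorter than that bond at the transition state of the trifluoromethyl member, 1.75 Å. The next question concerns bond order. By bond order is meant the Wiberg bond order in the IAO basis, at B3LYP-D3(BJ)/def2-SVP. How far has each of the two bonds come, and how long is O4-C9, the bond that forms? The two members are about the same in the O4-C9 distance, the share of its change in bond order that O4-C9 has made and the share of its change in bond order that O2-C9 has made, all at the transition state.

Set the two bonds of one member against each other, beginning with the ethoxy member. O4-C9 at the transition state of the ethoxy member, 1.72 Å, and O2-C9, 1.71 Å, are about the same, and O2-C9 and O4-C9 are about equally far along at the transition state of the ethoxy member. Turn to the trifluoromethyl member for the same pair of bonds. O4-C9 at the transition state of the trifluoromethyl member, 1.73 Å, and O2-C9, 1.75 Å, are about the same. Where on the path does the saddle point stand? The transition state is central in both members.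

And where does the step end? The reaction energy in electronic energy between the separate, relaxed molecules of the two sides at ωB97M-V/def2-TZVP//B3LYP-D3(BJ)/def2-SVP in the gas phase for the ethoxy member, 0.6 kcal/mol, and that for the trifluoromethyl member, 0.1 kcal/mol, are about the same.

For a second computed pair of barriers, the barrier in electronic energy above the reactant at its lowest located minimum at B3LYP-D3(BJ)/def2-SVP in the gas phase for the trifluoromethyl member, 10.1 kcal/mol, is lower than that for the ethoxy member, 14.0 kcal/mol.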